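Notes to self on the apparent amidine hydrazide fork. Start with what the drawing shows. The reactant is `[H]/[N:1]=[C:4](\N)C[C:3](=O)[NH:7]N`. C4 is the amidine carbon: it carries the imine nitrogen N1 by a double bond, an amino group, and the methylene that links it to C3. C3 is the carbonyl carbon, with its oxygen, the same methylene, and the hydrazide nitrogen N7. N7 bears one hydrogen and a terminal amino group.

Reading the change bond by bond: C3-C4 forms, and with the methylene already bridging these two carbons a three-membered ring closes. N7-C3 breaks. N7-N1 forms, which leaves a chain of three nitrogens hanging from C4. C4-N1 drops to a single bond. The four reacting atoms C3, C4, N1 and N7 make a ring of four atoms at the transition state.

Where is the fork? The list of bonds is identical for both. Path 1 ends at `N[NH:7][NH:1][C:4]1(N)C[C:3]1=O`, drawn with no stereo descriptor at C4. Path 2 ends at `NNN[C@@]1(N)CC1=O`, drawn with one. There is no real fork: the two paths are one and the same reaction, which gives both enantiomers. Any gap between the paths' numbers comes only from the shapes of the structures computed, not from the hand or stereo mark drawn.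

The forecaster reasoned that the reactant has no handedness of its own and that the new centre at C4 could arise in either of two senses. It reasoned that the two transition states leading there would be mirror images of each other. With no chiral influence anywhere, such mirror-image points should have the same energy. The forecaster argued that the unmarked product must be one of the two enantiomers, so that its transition state would be either the point of the other path or its mirror image. Any leftover gap, it thought, could come only from a different rotamer of the flexible nitrogen chain.

Now to the transition states themselves. A convention for what comes next: by bond order is meant the Wiberg bond order in the IAO basis, by charge the IAO charge, at B3LYP-D3(BJ)/def2-SVP. On path 1, at the transition state of path 1, C3-C4 and N7-N1 are about equally far along, and at the transition state of path 1, C3-C4 is further along than N7-C3. As for where the saddle point sits along the way, the transition state is central in both paths. Setting the two side by side, the calculation finds that the two paths are about the same in the mean share of their change in bond order that the three forming and breaking bonds have made, the charge on C3, the charge on N7, the charge on N1, the charge on C4 and the synchronicity, all at the transition state.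

Next the energies, with their convention: unless something else is named, an energy here is an electronic energy at ωB97M-V/def2-TZVP on geometries from B3LYP-D3(BJ)/def2-SVP in the gas phase, and a barrier is counted from the minimum at the reactant end of the path. How high is the climb on each path, and what became of the guess? The calculation says that the blind forecast that the two barriers would come out about the same holds: the barrier in electronic energy above the minimum at the reactant end of the path at ωB97M-V/def2-TZVP//B3LYP-D3(BJ)/def2-SVP in the gas phase on path 1, 118.2 kcal/mol, and that on path 2, 118.2 kcal/mol, are about the same. At the level of the geometries the calculation gives a barrier of 117.5 kcal/mol in electronic energy above the minimum at the reactant end of the path at B3LYP-D3(BJ)/def2-SVP in the gas phase on path 1. The other route shows a barrier of 117.5 kcal/mol in electronic energy above the minimum at the reactant end of the path at B3LYP-D3(BJ)/def2-SVP in the gas phase on path 2. Now the end points, one route at a time. The calculation gives a reaction energy on path 1 of 81.3 kcal/mol in electronic energy between the minima at the two ends of the path at ωB97M-V/def2-TZVP//B3LYP-D3(BJ)/def2-SVP in the gas phase. For the other route it gives a reaction energy on path 2 of 81.4 kcal/mol in electronic energy between the minima at the two ends of the path at ωB97M-V/def2-TZVP//B3LYP-D3(BJ)/def2-SVP in the gas phase. Held against each other, the reaction energy in electronic energy between the minima at the two ends of the path at ωB97M-V/def2-TZVP//B3LYP-D3(BJ)/def2-SVP in the gas phase on path 1, 81.3 kcal/mol, and that on path 2, 81.4 kcal/mol, are about the same.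

Last, the gap and the verdict. According to the calculation, the barrier in electronic energy above the minimum at the reactant end of the path at ωB97M-V/def2-TZVP//B3LYP-D3(BJ)/def2-SVP in the gas phase of path 2 and that of path 1 lie 0.0 kcal/mol apart, which counts as about the same. There is no route to pick and no winner to name, since path 1 and path 2 are the same reaction.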